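Which bonds have to be made and broken in `CC(=O)[N-:8][N+:1](C)=[CH2:4].O=C[CH:6]=[CH2:2]>>CC(=O)[N:8]1[N:1](C)[CH2:4][CH2:2][C@H:6]1C=O`?

As drawn, from left to right, this step is a 1,3-dipolar cycloaddition of an azomethine imine to an alkene. Two bonds form, C4-C2 and N8-C6, and none breaks. C4-N1 drops to a single bond, and C2-C6 drops to a single bond.

What does the azomethine imine carry at its reacting atoms? N8 bears the formal negative charge and an acetyl group, and it is bonded to N1. N1 bears the formal positive charge and a methyl group, and its double bond runs to C4, a methylene carbon.

What does the alkene carry? C2 is its methylene end, with two hydrogens. C6 holds one hydrogen and a formyl group.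

What does the product look like? N8, N1, C4, C2 and C6 make a five-membered ring. Both nitrogens are neutral as drawn, and each holds three single bonds. C6 is a stereocentre, bonded to N8, C2, the formyl carbon and one hydrogen.

Barriers are heights above the separated molecules; the barriers told here are electronic energies, all at B3LYP-D3(BJ)/def2-SVP; nothing was optimised in a solvent model: the gas-phase geometries are kept, and the energy in such a model is computed on them as they are. The path computed for this step runs through the exo saddle point.

This step's barrier is 3.1 kcal/mol in a conductor-like polarizable continuum model of acetonitrile and 2.1 kcal/mol in the SMD (solvation model based on density) continuum model of acetonitrile, and the shift is -1.0 kcal/mol.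

Looking at all 247 counted steps of this class, the median shift of the barrier is -0.7 kcal/mol; eight of ten lie between -1.2 kcal/mol and -0.4 kcal/mol; this step belongs to those counted and lies within that span.

If a further step of this class is in question, take 0.7 kcal/mol off its barrier in the conductor-like model of acetonitrile to estimate the one in the SMD model of acetonitrile, the margin being 0.5 kcal/mol, the span's greatest distance from the median; no error of a continuum model is in that margin, only the spread of the shift; at 0.5 kcal/mol the margin is over half of the median's 0.7 kcal/mol: the rule says which way the barrier shifts rather than how far.

Taking this step as the case, 3.1 kcal/mol less 0.7 kcal/mol is 2.4 kcal/mol, beside 2.1 kcal/mol computed in the SMD model of acetonitrile, and that leaves 0.3 kcal/mol, inside the margin; had nothing been taken off, 1.0 kcal/mol would lie between the two. On the same geometries the more reliable ωB97M-V/def2-TZVP puts this step's gas-phase barrier 7.5 kcal/mol higher than B3LYP-D3(BJ)/def2-SVP does.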